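The bonds to make and break stand in `C[C@@:2]1(Br)[CH:7]=[CH:5][S:8]1>>C/[C:2](Br)=[CH:7]\[CH:5]=[S:8]`. S8-C2 breaks. S8-C5 rises to a double bond. C7-C2 rises to a double bond. C5-C7 drops to a single bond. That makes one bond broken and three bonds changing order. Nothing forms between atoms that were apart.

I check the ring on the left. It has four atoms: C2, C7, C5 and S8. C2 carries the methyl group and the bromine, and it keeps both on the right. S8 is bonded to C2 and C5 on the left, and to C5 alone on the right. C7 and C5 each carry one hydrogen on both sides. The right side is an open chain with sulfur at one end.

The step drawn here, read from left to right, is a four-electron ring opening of a 2H-thiete.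

Now the calculation. The saddle point and the minima on both sides were optimised at B3LYP-D3(BJ)/def2-SVP, in gas phase. That is my one set of geometries. Every other level here is a single point on those geometries. Three questions are open. How high is the saddle point above the reactant? What does the reaction energy come to? How far do these two numbers differ from level to level?

One convention comes in now: barriers are counted from the reactant at its lowest located minimum; unless something else is named they are given in electronic energy, in the gas phase, at B3LYP-D3(BJ)/def2-SVP.

I start at the geometry's own level. The step has a barrier in electronic energy above the reactant at its lowest located minimum at B3LYP-D3(BJ)/def2-SVP in the gas phase that comes to 20.2 kcal/mol. For the two sides the calculation finds a -11.2 kcal/mol reaction energy in electronic energy between the separate, relaxed molecules of the two sides at B3LYP-D3(BJ)/def2-SVP in the gas phase.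

I move on to the next level, a single point. Here the step has a barrier in electronic energy above the reactant at its lowest located minimum at M06-2X/def2-TZVP//B3LYP-D3(BJ)/def2-SVP in the gas phase that comes to 27.3 kcal/mol. The two sides come out with a -6.6 kcal/mol reaction energy in electronic energy between the separate, relaxed molecules of the two sides at M06-2X/def2-TZVP//B3LYP-D3(BJ)/def2-SVP in the gas phase. Set against B3LYP-D3(BJ)/def2-SVP, M06-2X/def2-TZVP//B3LYP-D3(BJ)/def2-SVP raises the barrier, counted from the reactant at its lowest located minimum, by 7.1 kcal/mol, both in electronic energy in the gas phase.

I take the remaining level, also a single point. The same step carries a barrier in electronic energy above the reactant at its lowest located minimum at ωB97X-D/def2-SVP//B3LYP-D3(BJ)/def2-SVP in the gas phase that comes to 26.5 kcal/mol. Its two sides show a -7.3 kcal/mol reaction energy in electronic energy between the separate, relaxed molecules of the two sides at ωB97X-D/def2-SVP//B3LYP-D3(BJ)/def2-SVP in the gas phase. Set against B3LYP-D3(BJ)/def2-SVP, ωB97X-D/def2-SVP//B3LYP-D3(BJ)/def2-SVP raises the barrier, counted from the reactant at its lowest located minimum, by 6.3 kcal/mol, both in electronic energy in the gas phase.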